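`CC/[N:7]=[C:5](\C)[N:1](C(C)C)[C:8](C)=O`

Isopropyl and acetyl groups sit on N1 and an ethyl group on N7, and C5, which bears a methyl group, links the two nitrogens: `CC/[N:7]=[C:5](\C)[N:1](C(C)C)[C:8](C)=O>>CC[N:7](/[C:5](C)=[N:1]/C(C)C)[C:8](C)=O`. The step drawn here, read from left to right, is a 1,3-shift of an acyl group between the two nitrogens of an amidine. In the reactant `CC/[N:7]=[C:5](\C)[N:1]([C:8](C)=O)C(C)C`, N1 has three carbon neighbours: the secondary carbon of the isopropyl group, C5 through a single bond, and C8, the carbonyl carbon of the acetyl group. N7 has two carbon neighbours: the methylene end of the ethyl group, and C5 through a double bond. C8 bears a methyl group and a doubly bonded oxygen. C8-N1 breaks and C8-N7 forms in the same step. N1-C5 rises to a double bond and C5-N7 drops to a single bond. In the product `CC[N:7]([C:8](C)=O)/[C:5](C)=[N:1]/C(C)C`, N7 bears the ethyl group, the acetyl group and C5, and N1 bears the isopropyl group and the new double bond to C5. Barriers from the reactant at its lowest located minimum, in electronic energy, in the gas phase, on geometries optimised at B3LYP-D3(BJ)/def2-SVP. -1.8 kcal/mol: by so much this step's barrier moves from M06-2X/def2-TZVP, 29.9 kcal/mol, to ωB97M-V/def2-TZVP, 28.1 kcal/mol. Among the 76 steps of its class computed alike the median move is -1.8 kcal/mol; between -2.2 kcal/mol and -1.3 kcal/mol lie eight of ten: this step lies inside that span. For a next step computed alike expect the barrier at ωB97M-V/def2-TZVP within 0.5 kcal/mol of its barrier at M06-2X/def2-TZVP plus the class's median: the sum lay that near in eight of ten or more of the steps counted. Left as it stands, this step's 29.9 kcal/mol at M06-2X/def2-TZVP lies 1.8 kcal/mol from its barrier at ωB97M-V/def2-TZVP; once the median is added the distance is 0.0 kcal/mol (the sum: 28.1 kcal/mol): within the allowance. This step is one of the 76 steps counted.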